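In `CO[B:5](OC)[C@H:9]1[CH:6]=[CH:4][CH:7]=[C:3]1c1ccncc1>>CO[B:5](OC)[C@@H:6]1[CH:9]=[C:3](c2ccncc2)[CH:7]=[CH:4]1` one bond has to be made, B5-C6, and one has to be broken, B5-C9. Read as a synthetic chemist reads any drawing, that is a boron group moving from one ring carbon to the neighbouring ring carbon. The ring is drawn with five carbons on both sides of the arrow, and nothing leaves the molecule and nothing joins it. C9 and C6 are bonded to each other throughout, and each bears one hydrogen in the reactant and in the product. B5 keeps its two methoxy groups. The double bonds of the ring have to shift as well: C9-C3 rises to a double bond, C4-C7 rises to a double bond, C6-C4 drops to a single bond and C7-C3 drops to a single bond.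

The whole series runs on this same set of labels, and the same bonds are made and broken in each member. What changes is the group on C3, and that group stays on C3 from left to right. C3 is bonded to C9, the carbon that gives up the boron, and to C7. C6, the carbon that takes up the boron, is bonded to C9 on its other side. The varied group therefore stands directly next to the carbon that gives up the boron and one atom removed from the carbon that receives it.

Here are the four starting materials. In `CO[B:5](OC)[C@H:9]1[CH:6]=[CH:4][CH:7]=[C:3]1c1ccncc1` the group is 4-pyridyl, a six-membered ring with its nitrogen opposite the carbon attached to C3. In `CO[B:5](OC)[C@H:9]1[CH:6]=[CH:4][CH:7]=[C:3]1C1OCCO1` it is 1,3-dioxolan-2-yl, a five-membered ring in which the carbon attached to C3 sits between two oxygens. `CO[B:5](OC)[C@@H:9]1[CH:6]=[CH:4][CH:7]=[C:3]1c1cccnc1` carries 3-pyridyl, where a single carbon stands between the nitrogen and the attached carbon. `COC[C:3]1=[CH:7][CH:4]=[CH:6][C@H:9]1[B:5](OC)OC` carries methoxymethyl, a methylene on C3 with one oxygen on it, and that oxygen bears a methyl.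

As drawn, these make two pairs. In the two pyridyl members the atom on C3 is a carbon of a pyridine ring, and the pair differ in the place of the nitrogen. In the 1,3-dioxolan-2-yl and methoxymethyl members the atom on C3 is a saturated carbon bearing oxygen, two oxygens in the one and a single oxygen in the other.

How high is the barrier to moving the boron across, and does it shift when the group on C3 is swapped? Energies are given in electronic energy at ωB97M-V/def2-TZVP//B3LYP-D3(BJ)/def2-SVP in the gas phase, unless something else is named, and a barrier is counted from the reactant at its lowest located minimum. Setting one pyridyl member beside one member of the oxygen pair, the barrier in electronic energy above the reactant at its lowest located minimum at ωB97M-V/def2-TZVP//B3LYP-D3(BJ)/def2-SVP in the gas phase for the 4-pyridyl member, 14.4 kcal/mol, is lower than that for the 1,3-dioxolan-2-yl member, 17.4 kcal/mol. The other two go side by side as well: the barrier in electronic energy above the reactant at its lowest located minimum at ωB97M-V/def2-TZVP//B3LYP-D3(BJ)/def2-SVP in the gas phase for the 3-pyridyl member, 16.1 kcal/mol, and that for the methoxymethyl member, 16.9 kcal/mol, are about the same. The calculation arrives at a range of 3.0 kcal/mol between the lowest and the highest value of the barrier in electronic energy above the reactant at its lowest located minimum at ωB97M-V/def2-TZVP//B3LYP-D3(BJ)/def2-SVP in the gas phase in the series.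

Which other quantity changes from one member to the next? Start with the energy of the product against the reactant, the plainest thing to ask of any rearrangement. The shift of the boron comes with a reaction energy of 2.4 kcal/mol in electronic energy between the separate, relaxed molecules of the two sides at ωB97M-V/def2-TZVP//B3LYP-D3(BJ)/def2-SVP in the gas phase for the 4-pyridyl member. Beside that stands a reaction energy of 3.7 kcal/mol in electronic energy between the separate, relaxed molecules of the two sides at ωB97M-V/def2-TZVP//B3LYP-D3(BJ)/def2-SVP in the gas phase for the 1,3-dioxolan-2-yl member. Next comes a reaction energy of 2.1 kcal/mol in electronic energy between the separate, relaxed molecules of the two sides at ωB97M-V/def2-TZVP//B3LYP-D3(BJ)/def2-SVP in the gas phase for the 3-pyridyl member. Then there is a reaction energy of 3.0 kcal/mol in electronic energy between the separate, relaxed molecules of the two sides at ωB97M-V/def2-TZVP//B3LYP-D3(BJ)/def2-SVP in the gas phase for the methoxymethyl member.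

Now to the saddle point itself. Charges are IAO charges and bond orders are Wiberg bond orders in the IAO basis, at B3LYP-D3(BJ)/def2-SVP. Where on the way from reactant to product does it lie? The transition state is central in all four members. How far has each of the two boron bonds come at that point? Take the bond being made. B5-C6 has covered 56% of the way to its product bond order at the transition state of the 4-pyridyl member, and B5-C6 has covered 57% of the way to its product bond order at the transition state of the 1,3-dioxolan-2-yl member. B5-C6 has covered 54% of the way to its product bond order at the transition state of the 3-pyridyl member, and B5-C6 has covered 54% of the way to its product bond order at the transition state of the methoxymethyl member. Now take the bond being broken. B5-C9 has covered 49% of the way to its product bond order at the transition state of the 4-pyridyl member, and B5-C9 has covered 48% of the way to its product bond order at the transition state of the 1,3-dioxolan-2-yl member. B5-C9 has covered 48% of the way to its product bond order at the transition state of the 3-pyridyl member, and B5-C9 has covered 47% of the way to its product bond order at the transition state of the methoxymethyl member.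

A distance is something a chemist can picture directly, so what does the new bond measure at the saddle point? The optimised structures have B5-C6 at 1.80 Å at the transition state of the 4-pyridyl member and B5-C6 at 1.79 Å at the transition state of the 1,3-dioxolan-2-yl member. The other pair of values is B5-C6 at 1.80 Å at the transition state of the 3-pyridyl member and B5-C6 at 1.81 Å at the transition state of the methoxymethyl member.

One more quantity is worth a look, the charge on the atom that actually travels. What does B5 carry while it is between the two carbons? The computed structures give a charge of 0.50 e on B5 at the transition state of the 4-pyridyl member and a charge of 0.50 e on B5 at the transition state of the 1,3-dioxolan-2-yl member. Beside these stand a charge of 0.50 e on B5 at the transition state of the 3-pyridyl member and a charge of 0.51 e on B5 at the transition state of the methoxymethyl member.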